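In `C[C:6]#[N+:8][S-:4].C[C:5](c1cccs1)=[O:7]>>C[C:6]1=[N:8][S:4][O:7][C@@:5]1(C)c1cccs1`, two bonds have to be made, C6-C5 and S4-O7, and none is drawn as breaking. C5-O7 drops to a single bond. C6-N8 is drawn triple on the left and double on the right. On the left, N8 carries the formal positive charge and S4 the formal negative one; the product as drawn has no formal charges. C6 bears a methyl group, and C5 bears a methyl group and a thiophene ring. The new ring in the product has five members.

As drawn, from left to right, this step is a 1,3-dipolar cycloaddition of a nitrile sulfide to a carbonyl group. This way round is one of two ways in which these two partners could add; calculation alone does not settle which way such partners take in an experiment.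

What has to be known before anyone quotes the barrier of this step? The saddle point is one structure, but how many numbers belong to it? Which kind of energy is being quoted, and from which starting point is it counted? A figure means little until those questions have answers.

Unless something else is named, an energy here is an electronic energy at ωB97M-V/def2-TZVP on geometries from B3LYP-D3(BJ)/def2-SVP in the gas phase and a barrier is counted from the separated molecules. On that convention the calculation gives a 22.4 kcal/mol barrier in electronic energy above the separated molecules at ωB97M-V/def2-TZVP//B3LYP-D3(BJ)/def2-SVP in the gas phase.

What becomes of that figure once the molecules vibrate? Zero-point energy is the vibrational energy that a molecule retains even in its lowest state. With that term in, the count stands at a 23.4 kcal/mol barrier in electronic energy with zero-point energy above the separated molecules at ωB97M-V/def2-TZVP//B3LYP-D3(BJ)/def2-SVP in the gas phase. Enthalpy comes next, and the same question applies: with it, the step carries a 22.6 kcal/mol barrier in enthalpy above the separated molecules at ωB97M-V/def2-TZVP//B3LYP-D3(BJ)/def2-SVP in the gas phase. Free energy needs its own figure, and the calculation supplies a 35.8 kcal/mol barrier in free energy (harmonic, 1 atm) above the separated molecules at ωB97M-V/def2-TZVP//B3LYP-D3(BJ)/def2-SVP in the gas phase. Does the answer depend on how the low modes are treated? The treatment after Grimme brings a 36.4 kcal/mol barrier in free energy (low modes after Grimme, 1 atm) above the separated molecules at ωB97M-V/def2-TZVP//B3LYP-D3(BJ)/def2-SVP in the gas phase. The standard state remains to be asked about. Read at the other standard state, the two treatments stand at a 33.9 kcal/mol barrier in free energy (harmonic, 1 M) above the separated molecules at ωB97M-V/def2-TZVP//B3LYP-D3(BJ)/def2-SVP in the gas phase and a 34.5 kcal/mol barrier in free energy (low modes after Grimme, 1 M) above the separated molecules at ωB97M-V/def2-TZVP//B3LYP-D3(BJ)/def2-SVP in the gas phase.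

From where should the count begin? The separated molecules are one zero. The two partners also form a complex, and that minimum is a second starting point. From that complex the saddle point carries a 28.9 kcal/mol barrier in electronic energy above the complex of the two partners at ωB97M-V/def2-TZVP//B3LYP-D3(BJ)/def2-SVP in the gas phase. The same start, taken with the treatment after Grimme, yields a 31.4 kcal/mol barrier in free energy (low modes after Grimme, 1 atm) above the complex of the two partners at ωB97M-V/def2-TZVP//B3LYP-D3(BJ)/def2-SVP in the gas phase.

How far apart do the two zeros lie? Counted from the complex of the two partners the barrier in electronic energy at B3LYP-D3(BJ)/def2-SVP in the gas phase is 9.0 kcal/mol higher than counted from the separated molecules. One caution: in a basis of this size each partner borrows the other's basis functions once the two are close, which lowers the complex and the transition state by a few kcal/mol against the separated molecules (basis-set superposition).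

Where does the step lead? The path ends with a 1.6 kcal/mol reaction energy in electronic energy between the minima at the two ends of the path at B3LYP-D3(BJ)/def2-SVP in the gas phase. The step also carries a -11.7 kcal/mol reaction energy in electronic energy between the minima at the two ends of the path at ωB97M-V/def2-TZVP//B3LYP-D3(BJ)/def2-SVP in the gas phase.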